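The forecaster could see the drawn structures, the bonds that change, the level and the medium; it could see no computed number of any kind. The step runs `[CH2:6]=[CH:4][CH:1]=[CH2:3].O=C[C:9](Cl)=[CH2:7]>>O=C[C@:9]1(Cl)[CH2:3][CH:1]=[CH:4][CH2:6][CH2:7]1`. The step drawn here, read from left to right, is a Diels-Alder reaction. Partner A is `[CH2:6]=[CH:4][CH:1]=[CH2:3]`, which bears C1, C3, C4 and C6, and partner B is `[CH2:7]=[C:9](Cl)C=O`, which bears C7 and C9.

Reading the drawing, C9 carries a chlorine and a formyl group, while C7 is a bare methylene end. C6-C7 and C3-C9 are the new bonds, and a ring of six atoms closes in the product. C4-C1 rises to a double bond, and C6-C4, C1-C3 and C7-C9 each drop to a single bond. A synthetic chemist looking at this drawing asks how high the climb is and how the two new bonds share the work.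

From these structures one would expect the aldehyde group on C9 to pull electron density out of partner B and to bring its empty orbital down in energy. The chlorine should add a further pull. The forecaster reasoned that the barrier would be lower than for a bare alkene. The forecaster reasoned that two groups on one end of partner B and none on the other would make the two new bonds form unevenly. C6-C7 was expected to be the shorter at the transition state, since polarisation should concentrate orbital coefficient on C7. C3-C9 was expected to stay considerably longer, since the forecaster pictured C9 as an electron-poor carbon with both groups on it. Both forming bonds should still be long next to a finished single bond, and partner A should keep much of its original bonding. The forecaster concluded that the transition state would sit early on the path.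

Now to the calculation. For what comes next, energies are given in enthalpy at ωB97M-V/def2-TZVP//B3LYP-D3(BJ)/def2-SVP in the gas phase and a barrier is counted from the separated molecules, unless something else is named. This step's numbers are for its exo transition state, which lies above the endo one. Taking the climb first, the barrier in enthalpy above the separated molecules in the gas phase, always with the saddle point and the minima on both sides as optimised at B3LYP-D3(BJ)/def2-SVP, comes to 10.4 kcal/mol at B3LYP-D3(BJ)/def2-SVP, 10.6 kcal/mol at PBE0-D3(BJ)/def2-TZVP, 15.1 kcal/mol at ωB97X-D/def2-SVP, 18.0 kcal/mol at ωB97X-D/def2-TZVP and 17.8 kcal/mol at ωB97M-V/def2-TZVP. The blind forecast of 18.0 kcal/mol for the barrier in enthalpy above the separated molecules at ωB97M-V/def2-TZVP//B3LYP-D3(BJ)/def2-SVP in the gas phase was 0.2 kcal/mol too high, which counts as a hit. Beyond the saddle point lies a reaction energy of -44.7 kcal/mol in enthalpy between the separate, relaxed molecules of the two sides at ωB97M-V/def2-TZVP//B3LYP-D3(BJ)/def2-SVP in the gas phase.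

Bending each molecule into its saddle-point shape has a price. The electronic distortion energy of partner B at B3LYP-D3(BJ)/def2-SVP in the gas phase, 10.3 kcal/mol, is smaller than that of partner A, 17.6 kcal/mol. Set against this cost stands an electronic interaction energy of -18.8 kcal/mol between the two distorted partners at the transition state at B3LYP-D3(BJ)/def2-SVP in the gas phase. For the orbitals, the calculation places the HOMO of partner A at -6.5 eV at B3LYP-D3(BJ)/def2-SVP beside the LUMO of partner B at -2.4 eV at B3LYP-D3(BJ)/def2-SVP. The gap from the HOMO of partner A to the LUMO of partner B at B3LYP-D3(BJ)/def2-SVP, 4.2 eV, is smaller than the gap from the HOMO of partner B to the LUMO of partner A at B3LYP-D3(BJ)/def2-SVP, 6.6 eV. A change of surroundings was tried as well. At B3LYP-D3(BJ)/def2-SVP, in electronic energy, the SMD (solvation model based on density) continuum model of toluene in place of the gas phase moves the barrier, counted from the separated molecules, by 0.9 kcal/mol: the two values count as about the same. At B3LYP-D3(BJ)/def2-SVP, in electronic energy, the SMD (solvation model based on density) continuum model of acetonitrile in place of the gas phase lowers the barrier, counted from the separated molecules, by 1.5 kcal/mol.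

Now the geometry of the saddle point, one new bond at a time. The optimised structure has C6-C7 measuring 2.02 Å at the transition state. The forecast of 2.12 Å for C6-C7 was 0.10 Å too long, which counts as a hit. At the chlorine-bearing carbon, the calculation shows C3-C9 measuring 2.64 Å. The forecast of 2.62 Å for C3-C9 was 0.02 Å too short, which counts as a hit. For scale, the path ends with C6-C7 measuring 1.53 Å at the product end of the path and C3-C9 measuring 1.53 Å.

Charges are IAO charges and bond orders are Wiberg bond orders in the IAO basis, at B3LYP-D3(BJ)/def2-SVP. How far have the bonds come? At the saddle point, partner A has given up 0.14 e of charge at the transition state, and partner B has taken up 0.14 e of charge at the transition state. For the two new bonds, the same structure carries a bond order of 0.49 for C6-C7 at the transition state and a bond order of 0.19 for C3-C9. The carbon-carbon double bonds of the drawing stand at a bond order of 1.43 for C6-C4, a bond order of 1.60 for C1-C3 and a bond order of 1.41 for C7-C9. The link between the two inner carbons of partner A comes to a bond order of 1.34 for C4-C1. The path has a single stage. C6-C7 stands at 48% of its change in bond order at the transition state, and C3-C9 stands at 19% of its change in bond order. On average the two forming bonds stand at 33% of their change in bond order. The blind forecast that the transition state would be early holds: the saddle point is early.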